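The bonds to be made and broken can be read off the labels of `C1(C[C@@]2(CO1)O[C@]1(CC2)[C@H](C)C[C@H]([C@H]2C(CCC[C@]12C)(C)C)[OH:6])=O.n1(cc[n+:7](c1)[C:4](=O)C)C.[O-:2]C(C)=O>>O=C1C[C@]2(O[C@]3([C@@]4([C@@H]([C@H]([O:6][C:4](=O)C)C[C@H]3C)C(C)(CCC4)C)C)CC2)CO1.C([OH:2])(C)=O.c1n(c[n:7]c1)C`. O6-C4 and H6-O2 form; C4-N7 and O6-H6 break. The change drawn is an acyl transfer from an acyl imidazolium ion to an alcohol, with a carboxylate taking the proton.

What stands around these atoms has to be known next. The hydroxyl group of the substrate stands on a six-membered ring. O6 is bonded to H6 and to a ring carbon that carries one hydrogen. That carbon's neighbours are a methylene and a ring-fusion carbon, and the ring-fusion carbon is joined to a carbon bearing two methyl groups. C4 carries a methyl group, a doubly bonded oxygen and N7, which bears the formal positive charge as drawn. O2 bears the formal negative charge of the acetate.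

What remains open? How close do O6 and C4 come at the transition state? How long is C4-N7 there? Where does H6 stand between O6 and O2? A lone length says little, and each one needs a comparison beside it.

For the carbon-nitrogen bond, the calculation shows C4-N7 of length 1.46 Å at the reactant end, and beside it C4-N7 measuring 1.54 Å at the saddle. On the hydroxyl side, the optimised structures show an O6-H6 length of 1.00 Å at the path's start, and beside it O6-H6 measuring 1.40 Å in the transition state. The new bonds take their comparison from the product, with an O6-C4 length of 1.79 Å at the transition state beside an O6-C4 distance of 1.35 Å at the path's product end. For the proton on the acetate, the computed values are H6-O2 measuring 1.07 Å at the saddle point beside H6-O2 of length 0.98 Å at the path's end.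

Lengths are one measure and bond orders another: the Wiberg bond orders stem from GFN2-xTB. How much of each bond is present at the transition state? For the two bonds on C4, the calculation assigns an O6-C4 bond order of 0.51 in the transition structure and a C4-N7 bond order of 0.77. The two bonds on H6 carry an H6-O2 bond order of 0.62 and an O6-H6 bond order of 0.22.

That leaves the energy, and the terms of it have to be clear: gas-phase electronic energy is meant, measured from the minimum on the reactant side; at the reactant end the molecules form a single complex. The source of the coordinates and energies is OrbMol v2 (a neural network potential). The potential approximates ωB97M-V/def2-TZVPD. A small network taught on like steps at the potential's target DFT level adjusted the electronic energies and left the geometries unchanged. What is the barrier? The calculation yields a 10.2 kcal/mol barrier. And where does the step finish? For the step as a whole, it reports a reaction energy of -18.0 kcal/mol between the two end minima, the products lying together as one complex. Only one starting arrangement and conformer of the partners was followed. Electronic energies contain no zero-point energy, while a hydrogen moves in this step. At the end of this path the imidazole has left the carbon; a shallow tetrahedral adduct on the way is not ruled out at the reference level.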